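`C[CH:5]=[C:7]=O.CC(C)[C:4](C)=[C:2]=O`

Two bonds have to be made here, C5-C2 and C7-C4, and two double bonds, C5-C7 and C4-C2, have to become single bonds: `C[CH:5]=[C:7]=O.CC(C)[C:4](C)=[C:2]=O>>CC(C)[C@:4]1(C)[C:7](=O)[C@@H:5](C)[C:2]1=O`. The step drawn here, read from left to right, is a [2+2] cycloaddition of two ketenes to a cyclobutane-1,3-dione.

What are the two molecules? On the left stands `C[CH:5]=[C:7]=O`, methylketene, which brings C5 and C7. C7 is the middle carbon of the ketene chain: it carries an oxygen by a double bond and is doubly bonded to C5 as well. C5 is the outer carbon, and it bears one methyl group and one hydrogen. The partner, `C[C:4](=[C:2]=O)C(C)C`, brings C4 and C2 in the same arrangement. C2 is its middle carbon, with its own oxygen, and C4 is its outer carbon. What sits on C4? A methyl group and an isopropyl group, and no hydrogen.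

How do the atoms pair up? Each outer carbon joins the middle carbon of the other molecule. C5, the outer carbon of methylketene, bonds to C2, and C5-C2 forms. C4, the outer carbon of the partner, bonds to C7, and C7-C4 forms. In the same step C5-C7 drops to a single bond, and C4-C2 drops to a single bond. Each carbon-oxygen double bond is drawn on both sides of the arrow.

What is new in the product? A four-membered carbon ring runs C4, C7, C5, C2 in turn, with C7 and C2 as its two ketone carbons. C4 now bears its methyl and isopropyl groups inside that ring, and C5 its methyl group and hydrogen. The product as drawn specifies the configuration at C4 and at C5.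

Counted from the separated molecules: electronic energies, gas phase, geometries from B3LYP-D3(BJ)/def2-SVP throughout. This step's barrier is 22.9 kcal/mol at M06-2X/def2-TZVP and 22.0 kcal/mol at ωB97M-V/def2-TZVP: it moves by -0.9 kcal/mol. Its class, 99 steps computed alike, has a median of -0.4 kcal/mol for that change, with eight of ten from -1.3 kcal/mol to +0.2 kcal/mol: this step lies inside that span. Between M06-2X/def2-TZVP and ωB97M-V/def2-TZVP the class's median move is small, -0.4 kcal/mol: on a next step of this class computed alike it is the allowance that counts: 0.9 kcal/mol around the barrier at M06-2X/def2-TZVP with the median added, as in eight of ten or more of these steps. On this step itself 22.9 kcal/mol with the median added gives 22.5 kcal/mol, 0.5 kcal/mol from the 22.0 kcal/mol at ωB97M-V/def2-TZVP: within that allowance; taken as it is, the barrier at M06-2X/def2-TZVP misses that at ωB97M-V/def2-TZVP by 0.9 kcal/mol; this step is itself among the 99 steps counted.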